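I start with the drawing. In `C[C:2]#[N+:9][O-:4]` a methyl group sits on C2, and C2 is joined by a triple bond to N9. N9 is drawn with a plus sign. O4 is bonded to N9 and is drawn with a minus sign. O4 has N9 as its only neighbour. C2 has the methyl carbon and N9 as its neighbours. That gives me a chain of three heavy atoms, C2, N9 and O4, with a methyl group at the carbon end.

Now the other molecule. In `CC[C:1]#[C:5]C` an ethyl group sits on C1 and a methyl group sits on C5. C1 and C5 share a triple bond. Neither end of that triple bond carries a hydrogen. The two ends carry different groups, and the labels tell me which end goes where.

Here is the whole step as drawn: `C[C:2]#[N+:9][O-:4].CC[C:1]#[C:5]C>>CC[c:1]1[c:2](C)[n:9][o:4][c:5]1C`.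

The step drawn here, read from left to right, is a 1,3-dipolar cycloaddition of a nitrile oxide to an alkyne.

I read off what the drawing demands. Two bonds form: C2-C1 and O4-C5. Each new bond joins an end of the three-atom chain to an end of the triple bond. The drawn product has a ring of five atoms. That ring runs through C1, C2, N9, O4 and C5. The ethyl group stays on C1, and the methyl groups stay on C2 and C5. I commit to this reading of `CCc1c(C)noc1C`.

The drawing leaves two things open: how high the barrier is and where the transition state lies. I settle the terms now. Unless something else is named, an energy here is an electronic energy at B3LYP-D3(BJ)/def2-SVP in the gas phase and a barrier is counted from the complex of the two partners. The bond orders are of Wiberg's kind, in the IAO basis and the charges are IAO charges.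

I fix on the pairs C2 with C1 and O4 with C5. 2% of the way along the stretch of the path in which the bonds change, the electronic energy at B3LYP-D3(BJ)/def2-SVP in the gas phase lies 14.1 kcal/mol above the complex of the two partners; C2-C1 measures 2.53 Å (bond order 0.07), O4-C5 measures 2.55 Å (0.06).

Where does the transition state lie? 23% of the stretch of the path in which the bonds change lies before the transition state. How far have the two forming bonds come there? The two forming bonds have made 19% of their change in bond order at the transition state, on average: by that measure (under 40% early, over 60% late) it is early; where it lies on the way, in per cent of the stretch, is another measure. How high is the barrier? The calculation gives a barrier that comes to 18.6 kcal/mol in electronic energy above the complex of the two partners at B3LYP-D3(BJ)/def2-SVP in the gas phase. Beside it stands a barrier that comes to 21.1 kcal/mol in electronic energy above the complex of the two partners at ωB97M-V/def2-TZVP//B3LYP-D3(BJ)/def2-SVP in the gas phase. The path runs in one stage.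

Then I return to C2-C1 and O4-C5. 49% of the way along the stretch of the path in which the bonds change, the electronic energy at B3LYP-D3(BJ)/def2-SVP in the gas phase lies 6.3 kcal/mol above the complex of the two partners; C2-C1 measures 1.89 Å (bond order 0.68), O4-C5 measures 2.12 Å (0.47). At 49% of that stretch the path is not yet at its end: the energy there lies 78.2 kcal/mol above the minimum at the product end of the path. The step as a whole has a reaction energy that comes to -71.9 kcal/mol in electronic energy between the minima at the two ends of the path at B3LYP-D3(BJ)/def2-SVP in the gas phase.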